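How high is the barrier of `N#CC[C@H]1C[C@@H:7]2[C:6](=O)[O:3][C@H:5]1[CH:4]=[CH:9]2>>O=[C:6]=[O:3].N#CC[C@H]1C[CH:7]=[CH:9][CH:4]=[CH:5]1`, and what does that word mean for one saddle point?

C7-C6 and C5-O3 are the two bonds that break, and none is drawn as forming. In the drawn product, C7-C9 rises to a double bond, C4-C5 rises to a double bond, C9-C4 drops to a single bond and O3-C6 rises to a double bond. C6 and O3 leave with the carbonyl oxygen as carbon dioxide. A six-membered ring stays behind, with two carbon-carbon double bonds and a side chain that ends in the cyano group. As drawn, from left to right, this step is a retro-Diels-Alder loss of carbon dioxide from the bicyclic adduct of a 2-pyrone and an alkene.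

How high does the saddle point stand above the reactant? How far does that figure move with the kind of energy? And from which starting point is it counted?

The setting, unless another is named: electronic energy, ωB97M-V/def2-TZVP//B3LYP-D3(BJ)/def2-SVP, the gas phase, with a barrier measured from the reactant at its lowest located minimum. The step faces a barrier that comes to 40.1 kcal/mol above the reactant at its lowest located minimum, in electronic energy at ωB97M-V/def2-TZVP//B3LYP-D3(BJ)/def2-SVP in the gas phase.

Zero-point energy is the vibrational energy that a molecule keeps even in its lowest vibrational state. With that term included, the climb comes out as a barrier that comes to 37.6 kcal/mol above the reactant at its lowest located minimum, in electronic energy with zero-point energy at ωB97M-V/def2-TZVP//B3LYP-D3(BJ)/def2-SVP in the gas phase. Enthalpy comes next, with a barrier that comes to 38.0 kcal/mol above the reactant at its lowest located minimum, in enthalpy at ωB97M-V/def2-TZVP//B3LYP-D3(BJ)/def2-SVP in the gas phase. The free energy then brings a barrier that comes to 36.9 kcal/mol above the reactant at its lowest located minimum, in free energy (harmonic, 1 atm) at ωB97M-V/def2-TZVP//B3LYP-D3(BJ)/def2-SVP in the gas phase. Read as a shift, going from electronic energy to free energy (harmonic, 1 atm) at B3LYP-D3(BJ)/def2-SVP in the gas phase lowers the barrier, counted from the reactant at its lowest located minimum, by 3.2 kcal/mol. Treating the low modes by their own scheme gives a barrier that comes to 37.1 kcal/mol above the reactant at its lowest located minimum, in free energy (low modes after Grimme, 1 atm) at ωB97M-V/def2-TZVP//B3LYP-D3(BJ)/def2-SVP in the gas phase.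

Does the standard state move these two figures? The harmonic treatment shows a barrier that comes to 36.9 kcal/mol above the reactant at its lowest located minimum, in free energy (harmonic, 1 M) at ωB97M-V/def2-TZVP//B3LYP-D3(BJ)/def2-SVP in the gas phase. The low-mode treatment shows a barrier that comes to 37.1 kcal/mol above the reactant at its lowest located minimum, in free energy (low modes after Grimme, 1 M) at ωB97M-V/def2-TZVP//B3LYP-D3(BJ)/def2-SVP in the gas phase.

Every count up to here starts from the zero named above. The minimum at the reactant end of the path is a second starting point. Back in electronic energy, the count from it gives a barrier that comes to 39.7 kcal/mol above the minimum at the reactant end of the path, in electronic energy at ωB97M-V/def2-TZVP//B3LYP-D3(BJ)/def2-SVP in the gas phase.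

Where does the step lead? The step has a reaction energy that comes to -6.9 kcal/mol between the minima at the two ends of the path, in electronic energy at ωB97M-V/def2-TZVP//B3LYP-D3(BJ)/def2-SVP in the gas phase. It shows a reaction energy that comes to -9.8 kcal/mol between the minima at the two ends of the path, in electronic energy at B3LYP-D3(BJ)/def2-SVP in the gas phase.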